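`COC(=O)O[C:7](=[CH2:8])[CH-:6][N+:4](C)=[CH2:1]`

A methyl group sits on N4 and a methyl carbonate group, joined through one of its oxygens, sits on C7 in the reaction as drawn: `COC(=O)O[C:7](=[CH2:8])[CH-:6][N+:4](C)=[CH2:1]>>COC(=O)O[C:7]1=[CH:6][N:4](C)[CH2:1][CH2:8]1`. The step drawn here, read from left to right, is a 1,5-electrocyclisation of a C-vinyl azomethine ylide.

Take the reactant along its open chain. C1 is a bare methylene end, with two hydrogens, joined by a double bond to N4. N4 carries the formal positive charge and has three neighbours: C1, the methyl group and C6. C6 bears one hydrogen and the formal negative charge, and it links N4 to C7. C7 has no hydrogen; its three neighbours are C6, the carbonate oxygen and C8. C8 is the other methylene end, tied to C7 by a double bond. The chain therefore runs C1, N4, C6, C7, C8, with a methylene at each end and both substituents on inner atoms. The carbonate group, with its methoxy end and its carbon-oxygen double bond, stands outside the bonds that change, and so does the methyl group on N4.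

The two methylene ends join: C1-C8 forms. C6-C7 rises to a double bond, N4-C1 drops to a single bond and C7-C8 drops to a single bond, all in the same step. The product `COC(=O)O[C:7]1=[CH:6][N:4](C)[CH2:1][CH2:8]1` has a new five-membered ring, closed by C1-C8, and no formal charge remains: N4 is neutral and bears its methyl group, and the carbonate oxygen stays on C7, now part of the ring double bond to C6.

Gas phase, electronic energies, barriers from the reactant at its lowest located minimum; the geometries come from B3LYP-D3(BJ)/def2-SVP. This step's barrier is 11.2 kcal/mol at M06-2X/def2-TZVP and 9.0 kcal/mol at ωB97M-V/def2-TZVP: it moves by -2.2 kcal/mol. That move has a median of -1.6 kcal/mol in its class (93 steps computed alike) and runs from -2.4 kcal/mol to -1.4 kcal/mol in eight of ten: this step lies inside that span. In eight of ten or more of these steps the class's median, added to the barrier at M06-2X/def2-TZVP, gave the barrier at ωB97M-V/def2-TZVP to within 0.8 kcal/mol: on a next step of the class computed alike allow for that much. This step's own sum, 9.6 kcal/mol, misses its barrier at ωB97M-V/def2-TZVP by 0.6 kcal/mol: within the allowance; taken as it is, the barrier at M06-2X/def2-TZVP misses that at ωB97M-V/def2-TZVP by 2.2 kcal/mol; this step is one of the 93 steps counted.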